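The diene `CO/[CH:7]=[CH:5]/[CH:8]=[CH:6]/C` carries a methoxy group on its terminus C7 and a methyl group on its other terminus C6, with the inner carbons C5 and C8 between them. The dienophile `NC(=O)[CH:4]=[CH2:2]` carries a carbamoyl group on C4, and its other carbon, C2, is a methylene end. Each diene terminus bears a substituent; on the dienophile, one carbon does.

Two new bonds must join these partners, and they can be drawn in two ways. Path 3 is drawn as `CO/[CH:7]=[CH:5]/[CH:8]=[CH:6]/C.NC(=O)[CH:4]=[CH2:2]>>CO[C@H:7]1[CH:5]=[CH:8][C@@H:6](C)[C@@H:4](C(N)=O)[CH2:2]1`: C6-C4 and C7-C2 form, and the carbamoyl-bearing C4 ends up bonded to the methyl-bearing C6. Path 1 is drawn as `CO/[CH:7]=[CH:5]/[CH:8]=[CH:6]/C.NC(=O)[CH:4]=[CH2:2]>>CO[C@@H:7]1[CH:5]=[CH:8][C@H:6](C)[CH2:2][C@@H:4]1C(N)=O`: C6-C2 and C7-C4 form, and C4 ends up bonded to the methoxy-bearing C7. Path 4 forms the same two bonds as path 3 and leads to `CO[C@H:7]1[CH:5]=[CH:8][C@@H:6](C)[C@H:4](C(N)=O)[CH2:2]1`. Path 2 forms the same two bonds as path 1 and leads to `CO[C@H:7]1[CH:5]=[CH:8][C@@H:6](C)[CH2:2][C@@H:4]1C(N)=O`. On each path the reacting atoms form a ring of six atoms at the transition state, and C8-C5 rises to a double bond while C7-C5, C8-C6 and C4-C2 drop to single bonds. Within each pair the paths go by a shape name, with the carbamoyl group as the reference group: paths 3 and 1 are endo, paths 4 and 2 exo.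

From the structures alone, the forecaster expected that the diene would act as the donor and the amide-bearing alkene as the acceptor. The forecaster reasoned that the methoxy group would place the largest donor character on C6 and that the amide group would make C2 the most electrophilic carbon of the dienophile. The forecaster reasoned that the pairing of C6 with C2 in paths 1 and 2 would suit both partners, and it expected that the pairing in paths 3 and 4 would work against them. The forecaster thought that the endo arrangement would give a lower barrier than the exo arrangement within each pair. The forecaster expected that path 1 would have the lowest barrier, path 2 the next, path 3 the one after it and path 4 the highest.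

Unless something else is named, an energy here is an electronic energy at ωB97M-V/def2-TZVP on geometries from B3LYP-D3(BJ)/def2-SVP in the gas phase and a barrier is counted from the separated molecules. The blind forecast that the barriers would rise in the order path 1, path 2, path 3 and path 4 does not hold: in rising order of the barrier in electronic energy above the separated molecules at ωB97M-V/def2-TZVP//B3LYP-D3(BJ)/def2-SVP in the gas phase: path 2, 16.5 kcal/mol, and path 1, 16.6 kcal/mol, and path 4, 17.5 kcal/mol, about the same; path 3, 18.6 kcal/mol.

Each path can now be followed to its saddle point. For what comes next, bond orders are Wiberg bond orders in the IAO basis and charges are IAO charges, at B3LYP-D3(BJ)/def2-SVP. The transition state is early in all four paths.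

Taking the paths one at a time, C6-C4 has covered 35% of the way to its product bond order at the transition state of path 3, and C7-C2 has covered 43% of the way to its product bond order. The dienophile carbons there carry -0.20 e on C4 and -0.28 e on C2.

Path 1 pairs the atoms the other way: C6-C2 has covered 47% of the way to its product bond order at the transition state of path 1, and C7-C4 has covered 25% of the way to its product bond order. In the same structure, at the transition state of path 1, C6-C2 is further along than C7-C4. Its dienophile carbons carry -0.24 e on C2 at the transition state of path 1 and -0.23 e on C4.

Path 4 shares its new bonds with path 3: C6-C4 has covered 32% of the way to its product bond order at the transition state of path 4, and C7-C2 has covered 44% of the way to its product bond order. Its dienophile carbons carry -0.22 e on C4 and -0.26 e on C2.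

Path 2 shares its new bonds with path 1: C6-C2 has covered 47% of the way to its product bond order at the transition state of path 2, and C7-C4 has covered 27% of the way to its product bond order. Here too, at the transition state of path 2, C6-C2 is further along than C7-C4. Its dienophile carbons carry -0.24 e on C2 at the transition state of path 2 and -0.23 e on C4.

The barriers can now be set against one another. For the two paths that form C6-C2, the barrier in electronic energy above the separated molecules at ωB97M-V/def2-TZVP//B3LYP-D3(BJ)/def2-SVP in the gas phase of path 2 and that of path 1 lie 0.1 kcal/mol apart, which counts as about the same. Path 2 and path 1 lie too close to name a winner. Against path 4, the barrier in electronic energy above the separated molecules at ωB97M-V/def2-TZVP//B3LYP-D3(BJ)/def2-SVP in the gas phase of path 2 lies 1.1 kcal/mol below that of path 4. Against path 3, the barrier in electronic energy above the separated molecules at ωB97M-V/def2-TZVP//B3LYP-D3(BJ)/def2-SVP in the gas phase of path 2 lies 2.1 kcal/mol below that of path 3.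

For the four products, in rising order of the reaction energy in electronic energy between the separate, relaxed molecules of the two sides at ωB97M-V/def2-TZVP//B3LYP-D3(BJ)/def2-SVP in the gas phase: path 2, -42.6 kcal/mol, and path 4, -42.6 kcal/mol, and path 1, -41.9 kcal/mol, about the same; path 3, -40.2 kcal/mol.

The geometry's own level yields a 12.1 kcal/mol barrier in electronic energy above the separated molecules at B3LYP-D3(BJ)/def2-SVP in the gas phase on path 3 and a 9.7 kcal/mol barrier in electronic energy above the separated molecules at B3LYP-D3(BJ)/def2-SVP in the gas phase on path 1. Beside these stand a 10.9 kcal/mol barrier in electronic energy above the separated molecules at B3LYP-D3(BJ)/def2-SVP in the gas phase on path 4 and a 9.7 kcal/mol barrier in electronic energy above the separated molecules at B3LYP-D3(BJ)/def2-SVP in the gas phase on path 2.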